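`CO[C:5](=[CH2:4])[C:6](OC)=[CH2:9].FC[CH:2]=[O:1]`

The ring I look at is the one the reacting atoms make at the saddle point: six atoms, C4, C5, C6, C9, O1 and C2, in the reaction `CO[C:5](=[CH2:4])[C:6](OC)=[CH2:9].FC[CH:2]=[O:1]>>CO[C:5]1=[C:6](OC)[CH2:9][O:1][C@@H:2](CF)[CH2:4]1`. As drawn, from left to right, this step is a hetero-Diels-Alder reaction of a diene with a heterodienophile. On the left stands `[CH2:4]=[C:5](OC)[C:6](=[CH2:9])OC`: two methylene ends, C4 and C9, are bonded to C5 and C6, each of those two carbons carries a methoxy group, and a single bond joins C5 to C6. Its partner is `[O:1]=[CH:2]CF`, with a fluoromethyl group on C2 and a double bond from C2 to O1.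

Drawing the arrows from there, two bonds form: C4-C2 forms, and C9-O1 forms. C2-O1 drops to a single bond, C4-C5 drops to a single bond and C6-C9 drops to a single bond, while C5-C6 rises to a double bond. The product `CO[C:6]1=[C:5](OC)[CH2:4][C@H:2](CF)[O:1][CH2:9]1` is a ring with one oxygen in it, the two methoxy groups on its double bond and the fluoromethyl group on C2. The saddle point between the two sides is endo.

The saddle point and the minima on both sides were optimised at B3LYP-D3(BJ)/def2-SVP in the gas phase, and every other level here is a single point on those structures. A paper hands me a barrier at one level. How far does the barrier of this step differ from level to level? Which way does each change of level take it, and by how much? And what is the energy of the whole step at each level?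

Unless something else is named, an energy here is an electronic energy at B3LYP-D3(BJ)/def2-SVP in the gas phase and a barrier is counted from the separated molecules.

I take the shifts before the barriers themselves. Two of the other levels share a basis set, B3LYP/6-31G(d) and M06-2X/6-31G(d), and I start with that pair. For the first of them, in electronic energy in the gas phase, the change from B3LYP-D3(BJ)/def2-SVP to B3LYP/6-31G(d)//B3LYP-D3(BJ)/def2-SVP raises the barrier, counted from the separated molecules, by 5.8 kcal/mol. For the second, with its other functional, in electronic energy in the gas phase, the change from B3LYP-D3(BJ)/def2-SVP to M06-2X/6-31G(d)//B3LYP-D3(BJ)/def2-SVP raises the barrier, counted from the separated molecules, by 3.8 kcal/mol. The remaining level has a functional and a basis set of its own, and there in electronic energy in the gas phase, the change from B3LYP-D3(BJ)/def2-SVP to ωB97M-V/def2-TZVP//B3LYP-D3(BJ)/def2-SVP raises the barrier, counted from the separated molecules, by 7.3 kcal/mol.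

Now the barriers themselves, in the same order of levels. Level after level on the same structures (the saddle point and the minima on both sides, from B3LYP-D3(BJ)/def2-SVP), the barrier in electronic energy above the separated molecules in the gas phase reads 16.8 kcal/mol at B3LYP-D3(BJ)/def2-SVP, 22.6 kcal/mol at B3LYP/6-31G(d), 20.6 kcal/mol at M06-2X/6-31G(d) and 24.1 kcal/mol at ωB97M-V/def2-TZVP.

The reaction energies come next, level by level in that order. The step as a whole comes out with a reaction energy of -22.9 kcal/mol at B3LYP-D3(BJ)/def2-SVP in the gas phase, in electronic energy, between the separate, relaxed molecules of the two sides. The next level brings a reaction energy of -17.5 kcal/mol at B3LYP/6-31G(d)//B3LYP-D3(BJ)/def2-SVP in the gas phase, in electronic energy, between the separate, relaxed molecules of the two sides. Then comes a reaction energy of -28.6 kcal/mol at M06-2X/6-31G(d)//B3LYP-D3(BJ)/def2-SVP in the gas phase, in electronic energy, between the separate, relaxed molecules of the two sides. The remaining level brings a reaction energy of -21.8 kcal/mol at ωB97M-V/def2-TZVP//B3LYP-D3(BJ)/def2-SVP in the gas phase, in electronic energy, between the separate, relaxed molecules of the two sides.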